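The reaction as drawn is `C[C:11]1=[CH:10][C@@H:5]2[O:4][C:3](=O)[C@H:6]1[C:2](C)=[C:1]2C>>C[c:11]1[cH:10][cH:5][c:1](C)[c:2](C)[cH:6]1.O=[C:3]=[O:4]`. C5 and C6 are the two bridgeheads of the bicycle, and each carries one hydrogen. C5 is joined to the ring oxygen O4, to C1 and to C10. C6 is joined to the carbonyl carbon C3, to C2 and to C11. Three bridges of two atoms each run between the bridgeheads. C1 and C2 carry a methyl group apiece and share a double bond. C11 and C10 also share a double bond, with a methyl group on C11 and a hydrogen on C10. O4 and C3 are the ester group, held in the ring.

The step drawn here, read from left to right, is a retro-Diels-Alder loss of carbon dioxide from the bicyclic adduct of a 2-pyrone and an alkyne.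

As drawn, two bonds break, C6-C3 and C5-O4. O4 and C3 leave with the carbonyl oxygen as carbon dioxide, and O4-C3 rises to a double bond. The six remaining carbons, C1, C2, C6, C11, C10 and C5, make up a benzene ring, with its three methyl groups on C1, C2 and C11.

What the drawing leaves open is where the transition state lies, how high it stands, and in what order the two breaking bonds change. For the energies that answer this, the level is B3LYP-D3(BJ)/def2-SVP in the gas phase and the energies are given in electronic energy, unless something else is named; a barrier is counted from the minimum at the reactant end of the path. For the bonds, bond orders are Wiberg bond orders in the IAO basis and charges are IAO charges. The path has a single stage.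

Where on the path does the transition state lie? The transition state comes at 35% of the stretch of the path in which the bonds change.

How far have the two breaking bonds come at that point? The two breaking bonds have made 39% of their change in bond order at the transition state, on average: by that measure (under 40% early, over 60% late) it is early; where it lies on the way, in per cent of the stretch, is another measure.

How high is the climb? The calculation finds a barrier of 14.6 kcal/mol in electronic energy above the minimum at the reactant end of the path at B3LYP-D3(BJ)/def2-SVP in the gas phase. Beside it stands a barrier of 19.2 kcal/mol in electronic energy above the minimum at the reactant end of the path at ωB97M-V/def2-TZVP//B3LYP-D3(BJ)/def2-SVP in the gas phase.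

Do C5-O4 and C6-C3 change together or one after the other? Along the path C5-O4 changes before C6-C3. In terms of the stretch itself, C5-O4 reaches half of its change at 34% of the stretch of the path in which the bonds change, and C6-C3 reaches half of its change at 53% of that stretch.

The atoms to watch now are C3 and O4, the pair that leaves the ring. 51% into the stretch of the path in which the bonds change, the electronic energy at B3LYP-D3(BJ)/def2-SVP in the gas phase stands at 10.8 kcal/mol above the minimum at the reactant end of the path; C6-C3 is 1.86 Å long (bond order 0.48), C5-O4 is 2.11 Å long (0.21).

Next come the same two atoms, with their links to C6 and C5. 98% into that stretch the energy stands at -22.0 kcal/mol; C6-C3 is 2.37 Å long (bond order 0.09), C5-O4 is 2.44 Å long (0.02).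

The point at 98% of that stretch is not the path's end: its energy stands 26.5 kcal/mol above the minimum at the product end of the path. The step as a whole has a reaction energy in electronic energy between the minima at the two ends of the path at B3LYP-D3(BJ)/def2-SVP in the gas phase that comes to -48.5 kcal/mol.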